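`Cl[C:3]([CH:1]=[CH2:7])=[CH2:4].N#CCOC(=O)[CH:6]=[CH2:5]`

Let us draw the ring in which the bonds change: at the saddle point the reacting atoms C7, C1, C3, C4, C5 and C6 close a ring of six atoms, and every bond that matters lies on it. The diene is `Cl[C:3]([CH:1]=[CH2:7])=[CH2:4]`, held s-cis, with the chlorine on C3. Its partner is the acrylate `N#CCOC(=O)[CH:6]=[CH2:5]`, whose ester group, carrying the cyanomethyl end, stands on C6. The whole step is `Cl[C:3]([CH:1]=[CH2:7])=[CH2:4].N#CCOC(=O)[CH:6]=[CH2:5]>>N#CCOC(=O)[C@@H:6]1[CH2:7][CH:1]=[C:3](Cl)[CH2:4][CH2:5]1`.

We read the changes off the drawing. C7-C6 forms and C4-C5 forms, so the two methylene ends of the diene meet the two alkene carbons. C7-C1 drops to a single bond, and C3-C4 drops to a single bond as well. C1-C3 rises to a double bond, and that double bond keeps the chlorine in the product. C6-C5 drops to a single bond. The product `N#CCOC(=O)[C@@H]1CC=C(Cl)CC1` is a cyclohexene as drawn, with the ester group on a new stereocentre. The approach we look at is the exo one.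

Now we need an energy, and with it a convention: unless something else is named, an energy here is an electronic energy at B3LYP-D3(BJ)/def2-SVP in the gas phase, and a barrier is counted from the separated molecules. All structures we talk about, the saddle point and the minima on both sides, are optimised at that level, and every other level is a single point on them.

How high is the climb at the geometry's own level? For this exo saddle point we get a barrier of 8.2 kcal/mol in electronic energy above the separated molecules at B3LYP-D3(BJ)/def2-SVP in the gas phase. What does the step give back? The computed answer is a -47.7 kcal/mol reaction energy in electronic energy between the separate, relaxed molecules of the two sides at B3LYP-D3(BJ)/def2-SVP in the gas phase.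

What do the other levels make of these same structures? We take them one name at a time, beginning with the close relative of the home level. There the calculation finds a barrier of 16.3 kcal/mol in electronic energy above the separated molecules at B3LYP/6-31G(d)//B3LYP-D3(BJ)/def2-SVP in the gas phase. As for the shift, set against B3LYP-D3(BJ)/def2-SVP, B3LYP/6-31G(d)//B3LYP-D3(BJ)/def2-SVP raises the barrier, counted from the separated molecules, by 8.1 kcal/mol, both in electronic energy in the gas phase. The two sides are separated by a -41.1 kcal/mol reaction energy in electronic energy between the separate, relaxed molecules of the two sides at B3LYP/6-31G(d)//B3LYP-D3(BJ)/def2-SVP in the gas phase.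

Next on the board comes a barrier of 13.9 kcal/mol in electronic energy above the separated molecules at M06-2X/def2-TZVP//B3LYP-D3(BJ)/def2-SVP in the gas phase. Here, set against B3LYP-D3(BJ)/def2-SVP, M06-2X/def2-TZVP//B3LYP-D3(BJ)/def2-SVP raises the barrier, counted from the separated molecules, by 5.7 kcal/mol, both in electronic energy in the gas phase. With it goes a -46.7 kcal/mol reaction energy in electronic energy between the separate, relaxed molecules of the two sides at M06-2X/def2-TZVP//B3LYP-D3(BJ)/def2-SVP in the gas phase.

One name is left. For it we write down a barrier of 12.4 kcal/mol in electronic energy above the separated molecules at ωB97X-D/def2-SVP//B3LYP-D3(BJ)/def2-SVP in the gas phase, and beside it a -55.4 kcal/mol reaction energy in electronic energy between the separate, relaxed molecules of the two sides at ωB97X-D/def2-SVP//B3LYP-D3(BJ)/def2-SVP in the gas phase. And for the shift, set against B3LYP-D3(BJ)/def2-SVP, ωB97X-D/def2-SVP//B3LYP-D3(BJ)/def2-SVP raises the barrier, counted from the separated molecules, by 4.2 kcal/mol, both in electronic energy in the gas phase.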